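What does it cost to close this ring? Let us put the reaction on the board: `C(Nc1c(F)c(c(F)c(c1F)F)F)(N(c1c(ccc[c:3]1)S(N)(=O)=O)C[CH:2]=[CH2:9])=O>>Fc1c(c(c(F)c(c1F)F)NC(=O)N1c2c(S(=O)(=O)N)ccc[c:3]2[C@@H:2](C1)[CH2:9])F`. In kind, the step is a closure of a five-membered ring by an aryl radical onto an allyl group.

We read the labels. C3 is the ring carbon that carries the radical in the reactant. One neighbour of C3 in that ring holds the nitrogen, and the ring carbon on the other side of that position holds the sulfonamide group. The nitrogen carries two further substituents: the allyl group, through its methylene carbon, and a urea carbonyl whose second nitrogen bears the pentafluorophenyl ring. C2 is the inner alkene carbon, and C9 is the terminal methylene carbon. What sits on the reacting atoms? C2 carries one hydrogen and the methylene link to nitrogen, while C3 has only its two ring neighbours.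

One new bond has to form, C2-C3, and C9-C2 turns into a single bond. In the product the radical sits on C9, in a methylene group attached to the new ring.

How far apart are C2 and C3 at the transition state, and what has become of C9-C2 there? We find C2-C3 of length 2.26 Å at the saddle point, with C9-C2 measuring 1.35 Å at the saddle point beside it. To read those lengths we need the neighbouring pictures. For the alkene bond we write down C9-C2 measuring 1.32 Å at the start of the path and C9-C2 measuring 1.48 Å in the path's last minimum. The new ring bond appears as C2-C3 measuring 1.52 Å at the product end.

Now the energy, and a word on its terms: the zero is the starting minimum, in gas-phase electronic energy. The origin of both geometries and energies is a neural network potential named OrbMol v2. How high is the barrier to this closure? The calculation arrives at a barrier that comes to 4.3 kcal/mol. And where does the step finish? On the board we write a reaction energy that comes to -30.9 kcal/mol between the two end minima. The barrier rests on a single initial conformer. The potential approximates ωB97M-V with def2-TZVPD.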